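The bonds to be broken in `N[CH:3]1[NH:5][C:1](=O)[CH2:6]1>>[H]/[N:5]=[CH:3]\N.O=[C:1]=[CH2:6]` are C3-C6 and N5-C1, and the bonds to gain order are C6-C1 and C3-N5. A class means here the same pattern of bonds that form, break or change their order, between the same elements; its members are steps of two public data sets, computed anew. The reactant, `N[CH:3]1[NH:5][C:1](=O)[CH2:6]1`, is a beta-lactam that carries an amino group: a cyclic amide whose ring holds four atoms, running C1, C6, C3, N5 and back to C1. C1 is the carbonyl carbon; it bears the doubly bonded oxygen and is joined to C6 and N5. C6 is a methylene carbon with two hydrogens, joined to C1 and C3. C3 bears the amino group and one hydrogen, and it is joined to C6 and N5. N5 bears one hydrogen and is the amide nitrogen of the ring. All four ring bonds take part in this step. C3-C6 and N5-C1 share no atom and stand opposite each other in the ring; C6-C1 and C3-N5 make up the other pair. Each hydrogen stays on its atom, and no bond forms between atoms that were unbonded in the reactant. At the saddle point the reacting atoms form a ring of four atoms. The ring opens into two molecules, formamidine, `[H]/[N:5]=[CH:3]\N`, and ketene, `O=[C:1]=[CH2:6]`. What is new in them is a pair of double bonds: C3-N5 rises to a double bond, with C3 bearing the amino group and one hydrogen, and C6-C1 rises to a double bond, which gives C1 two double bonds, one to oxygen and one to C6. Counted from the minimum at the reactant end of the path: electronic energies, gas phase, geometries from B3LYP-D3(BJ)/def2-SVP throughout. From M06-2X/def2-TZVP to ωB97M-V/def2-TZVP this step's barrier goes from 46.3 kcal/mol to 48.0 kcal/mol: by +1.7 kcal/mol. Eight of ten of the 85 steps of its class computed alike show a move between -0.3 kcal/mol and +1.7 kcal/mol, with a median of +0.6 kcal/mol: this step lies at the upper edge of that span. What to allow for on a next step of this class computed alike: 1.1 kcal/mol around the barrier at M06-2X/def2-TZVP with the class's median added, as in eight of ten or more of these steps. For this step the sum is 46.9 kcal/mol and the barrier at ωB97M-V/def2-TZVP 48.0 kcal/mol: 1.1 kcal/mol apart, within the allowance; taken as it is, the barrier at M06-2X/def2-TZVP misses that at ωB97M-V/def2-TZVP by 1.7 kcal/mol; this step is itself among the 85 steps counted.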